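`CC(C)/[CH:2]=[S+:5]/[O-:9].C1CC1[CH:1]=[CH2:4]>>CC(C)[C@@H:2]1[S:5][O:9][CH2:4][C@H:1]1C1CC1`

`CC(C)/[CH:2]=[S+:5]/[O-:9].Clc1cccc([CH:1]=[CH2:4])c1>>CC(C)[C@@H:2]1[S:5][O:9][CH2:4][C@H:1]1c1cccc(Cl)c1`

The two reactions drawn here belong to one class: read from left to right, each is a 1,3-dipolar cycloaddition of a sulfine (a thiocarbonyl oxide) to an alkene.

What stays the same in both: the sulfine, with its isopropyl group on C2. C2 is double-bonded to S5, which carries the formal plus charge, and S5 holds O9, which carries the formal minus charge. C2, S5 and O9 are the three dipole atoms. Each alkene is also built the same way at its reacting end: C4 is a bare terminal methylene, double-bonded to C1, and C1 holds one hydrogen and the one group that differs.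

Bond changes, the same for both: two new bonds form, C2-C1 and O9-C4. C2-S5 drops to a single bond, and so does C1-C4. No bond breaks as drawn, and the formal charges are gone from the drawn product.

The group that differs sits directly on C1, an atom that gains a bond. In the cyclopropyl member it is a three-membered carbon ring, attached through one ring carbon. In the 3-chlorophenyl member it is a benzene ring with chlorine meta to the attachment point. Neither ring has a bond that forms as drawn.

Each product is a saturated five-membered ring, running C2, S5, O9, C4, C1 and back to C2, with sulfur and oxygen adjacent. The isopropyl group stays on C2, the varied group stays on C1, and both carbons are drawn as stereocentres.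

Both members' barriers are counted from the separated molecules; the barriers are told in electronic energy, all of them at B3LYP-D3(BJ)/def2-SVP; the geometries come from the gas phase for both media; two barriers that lie 1.0 kcal/mol or less apart count as too close to call. The members are compared by their exo transition states, and the endo ones are left out.

In the gas phase the barrier is 12.2 kcal/mol for the cyclopropyl member and 7.3 kcal/mol for the 3-chlorophenyl member, a gap of 4.9 kcal/mol with the 3-chlorophenyl member as the lower.

In a conductor-like polarizable continuum model of toluene one finds a barrier of 13.5 kcal/mol for the cyclopropyl member and of 8.9 kcal/mol for the 3-chlorophenyl member; between the two lies a gap of 4.6 kcal/mol, the 3-chlorophenyl member being the lower.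

The cyclopropyl member's barrier moves by +1.3 kcal/mol from the gas phase to the conductor-like model of toluene, the 3-chlorophenyl member's by +1.6 kcal/mol; with its sign, as the 3-chlorophenyl member's barrier less the cyclopropyl member's, the gap reads -4.9 kcal/mol and then -4.6 kcal/mol: a move of 0.3 kcal/mol.

Across 436 counted pairs of 356 reactions in this class, 1.2 kcal/mol is the median size of a barrier's move and 0.3 kcal/mol that of a gap's; eight of ten gaps move by 0.6 kcal/mol or less; the order that is called in the gas phase, in 297 pairs, stands in the conductor-like model of toluene in 272, is turned round in none and is too close to call in 25; this pair is one of those counted.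

When a further pair of the class is taken up, the gap in the gas phase carries over to the conductor-like model of toluene as it is, within 0.6 kcal/mol in eight cases of ten; a single barrier is another matter: its median move, 1.2 kcal/mol, is at least twice the gap's, 0.3 kcal/mol; these numbers leave aside how near the continuum model comes to the truth.

Here the gap moves by 0.3 kcal/mol and so lies within the 0.6 kcal/mol that eight of ten keep; the order of the two holds, with the 3-chlorophenyl member the lower in the gas phase as in the conductor-like model of toluene.

How often such an estimate holds was counted on some computed cases of the class; for further cases it may hold less often.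

A basis as small as def2-SVP describes oxidised sulfur poorly. On the same geometries the more reliable ωB97M-V/def2-TZVP gives gas-phase barriers of 23.4 kcal/mol for the cyclopropyl member and 18.7 kcal/mol for the 3-chlorophenyl member.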